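In `O=S(=O)(c1ccccc1)[CH:2]=[N+:5]=[N-:1]` the phenylsulfonyl group sits directly on C2, the carbon end of the diazo unit, joined through a sulfur atom that also carries two oxygens. C2 bears one hydrogen besides and is doubly bonded to N5. In `CS[C:3]#[CH:9]` a methylthio group sits on C3, one end of the carbon-carbon triple bond, joined through its sulfur atom, and C9, the other end, bears one hydrogen. The reaction as drawn is `O=S(=O)(c1ccccc1)[CH:2]=[N+:5]=[N-:1].CS[C:3]#[CH:9]>>CS[C:3]1=[CH:9][C@@H:2](S(=O)(=O)c2ccccc2)[N:5]=[N:1]1`. As drawn, from left to right, this step is a 1,3-dipolar cycloaddition of a diazo compound to an alkyne. The diazo unit is a chain of three atoms, C2, N5 and N1, with a formal positive charge on the central N5 and a formal negative charge on the terminal N1. The alkyne offers its two carbons, C3 and C9. The ends of the chain meet the ends of the triple bond in one particular pairing: C2, the carbon with the sulfonyl group, is joined to C9, the carbon with the hydrogen, and N1 is joined to C3, the carbon with the methylthio group. Two bonds form, C2-C9 and N1-C3. C2-N5 drops to a single bond, and C9-C3 drops to a double bond. Neither sulfur atom, the phenyl ring nor the methyl group is among the atoms whose bonds change. At the saddle point the reacting atoms form a ring of five atoms. The product holds a new five-membered ring of three carbons and two nitrogens, and the formal charges on N5 and N1 are gone. C2 now bears the sulfonyl group and its hydrogen on a drawn stereocentre, and C3 bears the methylthio group within the ring.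
On geometries from B3LYP-D3(BJ)/def2-SVP throughout: electronic energies in the gas phase, with barriers from the separated molecules. Between M06-2X/def2-TZVP and ωB97M-V/def2-TZVP this step's barrier moves by -1.8 kcal/mol: from 16.4 kcal/mol to 14.6 kcal/mol. The 226 steps of its class computed alike show -1.9 kcal/mol in the median for that change, eight of ten between -2.4 kcal/mol and -1.4 kcal/mol: this step lies inside that span. The barrier at M06-2X/def2-TZVP with the class's median added came within 0.5 kcal/mol of the barrier at ωB97M-V/def2-TZVP in eight of ten or more of these steps: allow for as much on a next step of the class. Held against this step: the sum, 14.5 kcal/mol, lies 0.1 kcal/mol from the barrier at ωB97M-V/def2-TZVP, 14.6 kcal/mol: inside the allowance.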